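Start with the two drawn molecules, `COC[C:1]1([C:3](=O)[N:4]=[N+:5]=[N-:7])CC1` and `[N-:7]=[N+:5]=[N:4][C:3](=O)[C:1]1(C2CCC2)CC1`. Each has a cyclopropane ring. The ring carbon C1 carries the carbonyl carbon C3, and C3 carries the azide through N4. The step is the same on paper for both: C1-N4 forms, C1-C3 breaks and N4-N5 breaks. N5 and N7 leave as dinitrogen, and an isocyanate stands on C1. What differs is the remaining group on C1, methoxymethyl in one member and cyclobutyl in the other. The change sits on C1 itself, where one bond forms and one breaks. The oxygen of the methoxymethyl group stands two bonds from C1, and the cyclobutyl group has no heteroatom.

The forecaster expected the barrier to hang on how well C1 could carry partial positive charge at the transition state. It reasoned that a cyclobutyl group would push electron density toward C1. The forecaster argued that the methoxymethyl oxygen would pull density away through the bonds and raise the barrier a little. It reasoned that a weak contact from that oxygen to the carbonyl or the azide could also stabilise the reactant and raise the barrier. The forecaster concluded that the cyclobutyl member should have the lower barrier, and it expected a small gap.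

What follows is electronic energy at ωB97M-V/def2-TZVP on geometries from B3LYP-D3(BJ)/def2-SVP in the gas phase wherever nothing else is named, with each barrier counted from the reactant at its lowest located minimum. As for the two barriers, the blind forecast that the cyclobutyl member would have the lower barrier holds: the barrier in electronic energy above the reactant at its lowest located minimum at ωB97M-V/def2-TZVP//B3LYP-D3(BJ)/def2-SVP in the gas phase for the cyclobutyl member, 31.1 kcal/mol, is lower than that for the methoxymethyl member, 32.3 kcal/mol. The blind forecast of 1.5 kcal/mol for the gap by which the cyclobutyl member would lie below the other, both barriers taken in electronic energy above the reactant at its lowest located minimum at ωB97M-V/def2-TZVP//B3LYP-D3(BJ)/def2-SVP in the gas phase, came out 0.3 kcal/mol too large, which counts as a hit. In the calculation itself, the barrier in electronic energy above the reactant at its lowest located minimum at ωB97M-V/def2-TZVP//B3LYP-D3(BJ)/def2-SVP in the gas phase of the cyclobutyl member lies 1.2 kcal/mol below that of the methoxymethyl member.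

Now the transition states. By bond order is meant the Wiberg bond order in the IAO basis, by charge the IAO charge, at B3LYP-D3(BJ)/def2-SVP. The group stands on C1. The bonds to look at are C1-N4 and C1-C3, and then N4-N5, the bond to the departing dinitrogen. The optimised structures have 2.17 Å for C1-N4 and 1.57 Å for C1-C3 and 1.81 Å for N4-N5 at the transition state of the methoxymethyl member, beside 2.17 Å for C1-N4 and 1.57 Å for C1-C3 and 1.78 Å for N4-N5 at the transition state of the cyclobutyl member. The two members are about the same in the C1-N4 distance, the C1-C3 distance, the charge on C1, the charge on C3, the charge on N4 and the charge on N5, all at the transition state.

Each member also has its own ranking of these bonds. At the transition state of the methoxymethyl member, N4-N5 is further along than C1-N4, and at the transition state of the methoxymethyl member, N4-N5 is further along than C1-C3. At the transition state of the cyclobutyl member, N4-N5 is further along than C1-N4, and N4-N5 is further along than C1-C3 at the transition state of the cyclobutyl member. Placed along the whole step, the transition state is early in both members.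

The step ends in the isocyanate and dinitrogen, and the reaction energy in electronic energy between the separate, relaxed molecules of the two sides at ωB97M-V/def2-TZVP//B3LYP-D3(BJ)/def2-SVP in the gas phase for the methoxymethyl member, -51.2 kcal/mol, is lower than that for the cyclobutyl member, -50.1 kcal/mol. The method behind the geometries has its own pair of barriers, and the barrier in electronic energy above the reactant at its lowest located minimum at B3LYP-D3(BJ)/def2-SVP in the gas phase for the methoxymethyl member, 41.2 kcal/mol, is higher than that for the cyclobutyl member, 39.1 kcal/mol.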